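The question is how high the barrier of the step `[SH-:3].C[S+:1](C)[CH2:9]c1ccc(F)cc1>>Fc1ccc([CH2:9][SH:3])cc1.C[S:1]C` stands and what its transition state looks like. The forecaster could see the structures, the bonds that change, the level and the medium, and it could see no number of the calculation.

The step drawn here, read from left to right, is a bimolecular nucleophilic substitution at an onium salt by an anion. Partner A is `[SH-:3]`, which bears S3, and partner B is `C[S+:1](C)[CH2:9]c1ccc(F)cc1`, which bears S1 and C9. As drawn, S3 carries the negative charge and one hydrogen. C9 is a methylene carbon between the fluorine-bearing ring and the positively charged S1, and S1 also carries two methyl groups. S3-C9 forms and C9-S1 breaks. The products `Fc1ccc(CS)cc1` and `CSC` are both neutral.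

The forecaster reasoned that partner A should attack C9 from the side opposite S1. It thought that partner A would be a large, soft nucleophile well matched to a soft carbon. The forecaster argued that S1 should leave easily within a stable neutral molecule. The ring was expected to conjugate with the p-orbital developing on C9. The forecaster reasoned that the complex of the two ions should lose some electrostatic advantage on the way to the transition state. The forecaster concluded that the soft pairing, the leaving group and the ring should keep the barrier in check. The forecaster assumed that a strongly downhill step should have an early transition state. S3-C9 would there still be longer than the stretched C9-S1, with both beyond a normal carbon-sulfur single bond.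

The calculation locates a saddle point with a single imaginary frequency of 379i cm-1, and the path runs in one stage. Both bonds share the motion of that mode: S3-C9 makes up 46% of the stretching of the two forming and breaking bonds in the imaginary mode, and C9-S1 makes up 54% of the stretching of the two forming and breaking bonds in the imaginary mode.

The breaking bond comes next. The path opens with a C9-S1 distance of 1.85 Å at the reactant end of the path, and the saddle point has a C9-S1 distance of 2.36 Å at the transition state. The forecast of 2.30 Å for C9-S1 is 0.06 Å shorter than the calculated value and counts as a hit.

For the new bond, the other end of the path has an S3-C9 distance of 1.85 Å at the product end of the path, and the saddle point has an S3-C9 distance of 2.71 Å at the transition state. The forecast of 2.50 Å for S3-C9 is 0.21 Å shorter than the calculated value.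

How far have the two bonds come at that point? The charges are IAO charges and the bond orders are of Wiberg's kind, in the IAO basis, at B3LYP-D3(BJ)/ma-def2-SVP (with p functions on hydrogen). The saddle point carries an S3-C9 bond order of 0.31 at the transition state and a C9-S1 bond order of 0.46. S3-C9 stands at 30% of its change in bond order, and C9-S1 stands at 51% of its change in bond order. The two forming and breaking bonds have made 41% of their change in bond order on average, with a synchronicity of 0.74 at the transition state. At the transition state, S3-C9 is less advanced than C9-S1. The blind forecast that the transition state would be early does not hold: this is a central transition state.

The frontier orbitals of the partners come next, with the HOMO of partner A at -5.4 eV at B3LYP-D3(BJ)/ma-def2-SVP (with p functions on hydrogen) and the LUMO of partner B at -1.3 eV at B3LYP-D3(BJ)/ma-def2-SVP (with p functions on hydrogen). The gap from the HOMO of partner B to the LUMO of partner A at B3LYP-D3(BJ)/ma-def2-SVP (with p functions on hydrogen), 7.9 eV, is larger than the gap from the HOMO of partner A to the LUMO of partner B at B3LYP-D3(BJ)/ma-def2-SVP (with p functions on hydrogen), 4.1 eV.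

The remaining question is the energy. The level is ωB97M-V/def2-TZVP//B3LYP-D3(BJ)/ma-def2-SVP (with p functions on hydrogen) in a conductor-like polarizable continuum model of acetonitrile, the energies are given in electronic energy and a barrier is counted from the complex of the two partners, unless something else is named; the geometries were optimised in that medium too. The step as a whole gives a reaction energy of -18.8 kcal/mol at ωB97M-V/def2-TZVP//B3LYP-D3(BJ)/ma-def2-SVP (with p functions on hydrogen) in a conductor-like polarizable continuum model of acetonitrile, in electronic energy, between the minima at the two ends of the path.

The distortion of each partner comes next. The electronic distortion energy of partner A at B3LYP-D3(BJ)/ma-def2-SVP (with p functions on hydrogen) in a conductor-like polarizable continuum model of acetonitrile, 0.0 kcal/mol, is smaller than that of partner B, 17.1 kcal/mol.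

The barrier asked for in the question remains. With the saddle point and the minima on both sides kept as optimised at B3LYP-D3(BJ)/ma-def2-SVP (with p functions on hydrogen), the barrier in electronic energy above the complex of the two partners in a conductor-like polarizable continuum model of acetonitrile comes to 13.8 kcal/mol at B3LYP-D3(BJ)/ma-def2-SVP (with p functions on hydrogen), 14.0 kcal/mol at B3LYP-D3(BJ)/def2-TZVP, 20.4 kcal/mol at M06-2X/def2-TZVP, 21.1 kcal/mol at ωB97X-D/def2-TZVP and 21.1 kcal/mol at ωB97M-V/def2-TZVP. The blind forecast of 9.0 kcal/mol for the barrier in electronic energy above the complex of the two partners at ωB97M-V/def2-TZVP//B3LYP-D3(BJ)/ma-def2-SVP (with p functions on hydrogen) in a conductor-like polarizable continuum model of acetonitrile lies 12.1 kcal/mol under the calculated value.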